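What does this step do to its two molecules, atom by atom?

Begin with the groups at the reacting atoms, which the drawing gives directly: `C[N:9]=[N+:4]=[N-:8].CC[C:3](C)=[CH2:6]>>CC[C@:3]1(C)[N:9](C)[N:4]=[N:8][CH2:6]1`. The step drawn here, read from left to right, is a 1,3-dipolar cycloaddition of an azide to an alkene. On the left stand methyl azide, `C[N:9]=[N+:4]=[N-:8]`, and the alkene `CC[C:3](C)=[CH2:6]`. In the azide, N9 carries the methyl group, N4 is the central nitrogen with a formal positive charge, and N8 is the terminal nitrogen with a formal negative charge. In the alkene, C3 carries a methyl group and an ethyl group, and C6 is a methylene end. On the right stands one molecule, `CC[C@:3]1(C)[N:9](C)[N:4]=[N:8][CH2:6]1`, a ring of five atoms: three nitrogens and two carbons. Two bonds are new there: N9-C3 forms and closes one side of the ring, and N8-C6 forms and closes the other. N9-N4 drops to a single bond, and C3-C6 drops to a single bond. The formal charges on N4 and N8 are gone. In the product, C3 is a stereocentre, with the methyl group, the ethyl group, N9 and C6 around it.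

By reaction energy is meant the difference between the separate, relaxed molecules of the two sides; all energies are electronic energies in the gas phase; one set of geometries, optimised at B3LYP-D3(BJ)/def2-SVP, serves both levels. This step's reaction energy is -28.3 kcal/mol at B3LYP-D3(BJ)/def2-SVP and -31.3 kcal/mol at ωB97M-V/def2-TZVP: a shift of -3.0 kcal/mol. Within the class, over 636 counted steps, shifts run from -3.9 kcal/mol to -1.6 kcal/mol in eight cases of ten, with a median of -2.8 kcal/mol; this step, one of those counted, lies inside that span. For a further step of this class, the reaction energy at ωB97M-V/def2-TZVP is estimated as the one at B3LYP-D3(BJ)/def2-SVP less 2.8 kcal/mol, give or take 1.2 kcal/mol, as far as that span reaches from the median; the margin tells how well the one level can stand in for the other in this class, not how accurate either is. Worked on this step, -28.3 kcal/mol less 2.8 kcal/mol makes -31.1 kcal/mol; the calculation at ωB97M-V/def2-TZVP has -31.3 kcal/mol, 0.2 kcal/mol away, inside the margin.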